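`CC(=O)[N:2]1[CH:9]=[C:1](C)[CH2:4]1`

Let's start with what the drawing hands us. An acetyl group sits on N2, a methyl group sits on C1, C9 carries one hydrogen, and C4 is a methylene end. The step on the board is `CC(=O)[N:2]1[CH:9]=[C:1](C)[CH2:4]1>>CC(=O)/[N:2]=[CH:9]/[C:1](C)=[CH2:4]`. The reactant is a four-membered ring of N2, C9, C1 and C4, with the double bond between C9 and C1. The step drawn here, read from left to right, is a ring opening of N-acyl-2-azetines to N-acyl-1-azadienes. Reading the two sides against each other, N2-C4 breaks. N2-C9 rises to a double bond, C1-C4 rises to a double bond, and C9-C1 drops to a single bond.

The saddle point and the minima on both sides are optimised at B3LYP-D3(BJ)/def2-SVP in gas phase, and every other level on our board is a single point on those structures. How high is the barrier, what is the reaction energy, and how far does each number differ from level to level? Before we write any energy down, we fix the convention: unless something else is named, an energy here is an electronic energy at B3LYP-D3(BJ)/def2-SVP in the gas phase and a barrier is counted from the reactant at its lowest located minimum.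

We begin with the level that supplied the structures. The ring opening carries a 35.3 kcal/mol barrier above the reactant at its lowest located minimum, in electronic energy at B3LYP-D3(BJ)/def2-SVP in the gas phase. Between its two ends the calculation finds a -12.5 kcal/mol reaction energy between the reactant and the product, each at its lowest located minimum, in electronic energy at B3LYP-D3(BJ)/def2-SVP in the gas phase.

Now we keep the density functional and swap the basis set, in two versions. One version has a 33.2 kcal/mol barrier above the reactant at its lowest located minimum, in electronic energy at B3LYP-D3(BJ)/6-31G(d)//B3LYP-D3(BJ)/def2-SVP in the gas phase. With B3LYP-D3(BJ)/def2-SVP as the reference, B3LYP-D3(BJ)/6-31G(d)//B3LYP-D3(BJ)/def2-SVP gives a barrier, counted from the reactant at its lowest located minimum, that is 2.1 kcal/mol lower, in electronic energy in the gas phase. For the two ends of the step, we note a -14.5 kcal/mol reaction energy between the reactant and the product, each at its lowest located minimum, in electronic energy at B3LYP-D3(BJ)/6-31G(d)//B3LYP-D3(BJ)/def2-SVP in the gas phase.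

What does the other basis set give? Here the step carries a 33.0 kcal/mol barrier above the reactant at its lowest located minimum, in electronic energy at B3LYP-D3(BJ)/def2-TZVP//B3LYP-D3(BJ)/def2-SVP in the gas phase. With B3LYP-D3(BJ)/def2-SVP as the reference, B3LYP-D3(BJ)/def2-TZVP//B3LYP-D3(BJ)/def2-SVP gives a barrier, counted from the reactant at its lowest located minimum, that is 2.3 kcal/mol lower, in electronic energy in the gas phase. Reactant and product are separated by a -15.6 kcal/mol reaction energy between the reactant and the product, each at its lowest located minimum, in electronic energy at B3LYP-D3(BJ)/def2-TZVP//B3LYP-D3(BJ)/def2-SVP in the gas phase.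

Three levels remain, each with a density functional of its own, and we take them one at a time. The first of them yields a 38.7 kcal/mol barrier above the reactant at its lowest located minimum, in electronic energy at M06-2X/6-311+G(d,p)//B3LYP-D3(BJ)/def2-SVP in the gas phase. With B3LYP-D3(BJ)/def2-SVP as the reference, M06-2X/6-311+G(d,p)//B3LYP-D3(BJ)/def2-SVP gives a barrier, counted from the reactant at its lowest located minimum, that is 3.4 kcal/mol higher, in electronic energy in the gas phase. Its entry for the two ends is a -12.7 kcal/mol reaction energy between the reactant and the product, each at its lowest located minimum, in electronic energy at M06-2X/6-311+G(d,p)//B3LYP-D3(BJ)/def2-SVP in the gas phase.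

The second of the three puts on the board a 40.1 kcal/mol barrier above the reactant at its lowest located minimum, in electronic energy at PBE0-D3(BJ)/def2-SVP//B3LYP-D3(BJ)/def2-SVP in the gas phase. With B3LYP-D3(BJ)/def2-SVP as the reference, PBE0-D3(BJ)/def2-SVP//B3LYP-D3(BJ)/def2-SVP gives a barrier, counted from the reactant at its lowest located minimum, that is 4.8 kcal/mol higher, in electronic energy in the gas phase. Beside it we write a -6.3 kcal/mol reaction energy between the reactant and the product, each at its lowest located minimum, in electronic energy at PBE0-D3(BJ)/def2-SVP//B3LYP-D3(BJ)/def2-SVP in the gas phase.

That leaves one level, and for the ring opening it has a 41.5 kcal/mol barrier above the reactant at its lowest located minimum, in electronic energy at ωB97X-D/def2-SVP//B3LYP-D3(BJ)/def2-SVP in the gas phase. With B3LYP-D3(BJ)/def2-SVP as the reference, ωB97X-D/def2-SVP//B3LYP-D3(BJ)/def2-SVP gives a barrier, counted from the reactant at its lowest located minimum, that is 6.2 kcal/mol higher, in electronic energy in the gas phase. The last entry on our board is a -7.3 kcal/mol reaction energy between the reactant and the product, each at its lowest located minimum, in electronic energy at ωB97X-D/def2-SVP//B3LYP-D3(BJ)/def2-SVP in the gas phase.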